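Study notes, starting with the groups at the reacting atoms: `C/[CH:4]=[N+:7](/C)[O-:1].FC(F)(F)[N:6]=[CH2:2]>>C[C@@H:4]1[N:7](C)[O:1][CH2:2][N:6]1C(F)(F)F`. The step drawn here, read from left to right, is a 1,3-dipolar cycloaddition of a nitrone to an imine. In the nitrone, C4 carries a methyl group and one hydrogen and is double-bonded to N7. N7 carries the second methyl group as well as O1, with the formal positive charge on N7 and the formal negative charge on O1. As drawn, the two methyl groups stand trans across the C4-N7 double bond, which places O1 on the same side of that bond as the methyl group on C4. The imine has a methylene end, C2, double-bonded to N6, and N6 carries the trifluoromethyl group. C2 has two hydrogens and no other substituent, N6 has no hydrogen, and neither atom carries a formal charge.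

Now the pairing of the ends. O1, the oxygen end of the nitrone, bonds to the methylene end of the imine, so O1-C2 is a new bond. C4, the carbon end of the nitrone, bonds to the imine nitrogen, so C4-N6 is a new bond. Two bonds form, both between the two molecules. C4-N7 drops to a single bond, and N6-C2 drops to a single bond. The N7-O1 link stays in place, and every atom of both molecules ends up in the one product.

New in the product is a neutral five-membered ring running O1, N7, C4, N6, C2 and back to O1, with C4 now a stereocentre, drawn as a single configuration.

Both barriers are electronic energies in the gas phase, counted from the separated molecules, on geometries from B3LYP-D3(BJ)/def2-SVP. The path computed for this step runs through the exo saddle point, though the endo one is lower in energy. From M06-2X/def2-TZVP to ωB97M-V/def2-TZVP this step's barrier goes from 6.3 kcal/mol to 6.2 kcal/mol: by -0.1 kcal/mol. Among the 47 steps of its class computed alike the median move is -0.6 kcal/mol; between -1.1 kcal/mol and -0.2 kcal/mol lie eight of ten: this step lies over the upper end of that span. A next step of this class computed alike: its barrier at M06-2X/def2-TZVP plus the class's median, give or take 0.5 kcal/mol, is what to expect at ωB97M-V/def2-TZVP: it held in eight of ten or more of these steps. For this step too the sum came within the allowance: 5.7 kcal/mol, 0.5 kcal/mol from its barrier at ωB97M-V/def2-TZVP; the allowance is the longer of the span's two sides, so a step beyond the span's nearer end can still lie within the allowance; without the median added the miss is 0.1 kcal/mol; this step is itself among the 47 steps counted.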